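For the step `[cH:3]1[cH:11][n:8][n:9][cH:4][n:7]1.CCC[CH:2]=[CH2:10]>>CCC[C@@H:2]1[C@@H:4]2[N:9]=[N:8][C@@H:11]([CH:3]=[N:7]2)[CH2:10]1`, where does the transition state lie, how high is the barrier, and do the two new bonds change in concert or one after the other?

Two bonds have to be made, and no bond has to be broken outright. C11-C10 forms, and C4-C2 forms. Seven further bonds change their order. C10-C2 drops to a single bond, and C11-N8, N9-C4, C3-C11 and C4-N7 each drop to a single bond as well. N8-N9 rises to a double bond, and C3-N7 rises to a double bond.

The step drawn here, read from left to right, is a Diels-Alder reaction of an azine with an alkene.

Read the partners atom by atom. `[cH:3]1[cH:11][n:8][n:9][cH:4][n:7]1` is a six-membered ring of three nitrogens and three carbons, and going round it one meets C3, C11, N8, N9, C4 and N7. N8 and N9 are neighbours, while N7 stands alone between C3 and C4. Each ring carbon carries one hydrogen. `[CH2:10]=[CH:2]CCC` has its double bond, C10-C2, at the end of a chain: C10 is a methylene end, and C2 bears the propyl group.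

The new bonds reach across the ring. C4 and C11 lie opposite each other, three ring bonds apart on either side. C10 goes to C11 and C2 goes to C4, which places the carbon with the propyl group on the ring carbon flanked by two nitrogens. In the drawn product C4 and C11 are bridgeheads joined by three bridges of two atoms each: N8 with N9, C3 with N7, and C2 with C10.

Three questions are open. Where on the path does the transition state stand? How high is it? Do C11-C10 and C4-C2 change in concert, or does one of them go ahead of the other?

Unless something else is named, an energy here is an electronic energy at B3LYP-D3(BJ)/def2-SVP in the gas phase, and a barrier is counted from the complex of the two partners. Bond orders are Wiberg bond orders in the IAO basis.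

The two distances to watch are those between C11 and C10 and between C4 and C2, the pairs that end up bonded. At 4% of the stretch of the path in which the bonds change the electronic energy at B3LYP-D3(BJ)/def2-SVP in the gas phase is 9.4 kcal/mol above the complex of the two partners, with C11-C10 at 2.63 Å (bond order 0.06), C4-C2 at 2.62 Å (0.06).

The next place to look at is the saddle point itself. The transition state lies at 53% of the stretch of the path in which the bonds change. Judged by how far the bond changes have come, the transition state is central.

How high does it stand? The calculation gives a barrier of 21.0 kcal/mol in electronic energy above the complex of the two partners at B3LYP-D3(BJ)/def2-SVP in the gas phase. The same saddle point carries a barrier of 23.1 kcal/mol in electronic energy above the complex of the two partners at ωB97M-V/def2-TZVP//B3LYP-D3(BJ)/def2-SVP in the gas phase.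

Now the two carbon pairs at the saddle point: is one of them in the lead? At the transition state, C11-C10 and C4-C2 are about equally far along.

And over the whole stretch? Along the path C11-C10 and C4-C2 change together. C11-C10 is half changed at 58% of the stretch of the path in which the bonds change, and C4-C2 is half changed at 60% of that stretch. The path runs in one stage.

The remaining place to look at is the close of the stretch, with the same two carbon pairs in view. At 100% of the stretch of the path in which the bonds change the electronic energy at B3LYP-D3(BJ)/def2-SVP in the gas phase is 5.2 kcal/mol below the complex of the two partners, with C11-C10 at 1.64 Å (bond order 0.91), C4-C2 at 1.69 Å (0.88).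

The point at 100% of that stretch is not the path's end: its energy stands 5.9 kcal/mol above the minimum at the product end of the path. The calculation gives a -11.1 kcal/mol reaction energy in electronic energy between the minima at the two ends of the path at B3LYP-D3(BJ)/def2-SVP in the gas phase.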